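The forecaster thought of a cycloaddition on seeing the two structures. I start there too, with what is drawn. Partner A is `[CH2:2]=[CH:5]/[CH:8]=[CH:3]/Cl`, which bears C2, C3, C5 and C8, and partner B is `O=C1[CH:1]=[C:4](Cl)CCC1`, which bears C1 and C4. Partner A is a four-carbon chain with a chlorine on C3 and a bare methylene end at C2. Partner B is a six-membered ring ketone with a chlorine on C4, and C1 is the carbon next to the carbonyl group. The whole change is `Cl/[CH:3]=[CH:8]/[CH:5]=[CH2:2].O=C1CCC[C:4](Cl)=[CH:1]1>>O=C1CCC[C@:4]2(Cl)[C@@H:3](Cl)[CH:8]=[CH:5][CH2:2][C@H:1]12`.

I go through the bonds. C2-C1 forms. C3-C4 forms. C5-C8 rises to a double bond. C2-C5 drops to a single bond. C8-C3 drops to a single bond. C1-C4 drops to a single bond. The reacting atoms form a ring of six at the transition state, and the path taken is the exo one.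

Now the forecaster's line of thought. The forecaster reasoned that the carbonyl group polarizes partner B and that C4 should be its electrophilic end. It reasoned that the chlorine on C3 should make C2 the nucleophilic end of partner A. The forecaster judged that the pairing asked about, C2 with C1 and C3 with C4, should be the electronically mismatched one. It expected the approach of the two chlorine-bearing carbons to be resisted. C2-C1 was therefore expected to be the tighter contact at the saddle point, and C3-C4 was expected to stay clearly wider. For the barrier, the forecaster argued that a mismatched pairing, a partner B with only moderate activation and the lost freedom of two molecules becoming one should all push the free energy up. It expected bond lengths still away from product values, and it guessed a central saddle point.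

I take the geometry before anything else. How close is the methylene end to C1? The optimised saddle point has C2-C1 at 2.17 Å at the transition state. On this distance, the forecast of 2.15 Å for C2-C1 was 0.02 Å too short, which counts as a hit. Next I look at the contact between the two chlorinated carbons, where I find C3-C4 at 2.29 Å. The forecast of 2.45 Å for C3-C4 was 0.16 Å too long.

How far have the bonds come? I need a convention here: the charges are IAO charges and the bond orders are of Wiberg's kind, in the IAO basis, at B3LYP-D3(BJ)/def2-SVP. With that settled, the bond order of C2-C1 at the transition state, 0.39, and that of C3-C4, 0.35, are about the same. As a mean, the two forming bonds have made 37% of their change in bond order on average at the transition state. The calculation also reports a synchronicity of 0.95 at the transition state. That brings me to where the saddle point lies on the path: the blind forecast that the transition state would be central does not hold: the saddle point is early.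

The energy remains. One convention, stated once: unless something else is named, an energy here is a free energy (low modes after Grimme, 1 atm) at ωB97M-V/def2-TZVP on geometries from B3LYP-D3(BJ)/def2-SVP in the gas phase, and a barrier is counted from the separated molecules. For the whole reaction I get a -19.0 kcal/mol reaction energy in free energy (low modes after Grimme, 1 atm) between the separate, relaxed molecules of the two sides at ωB97M-V/def2-TZVP//B3LYP-D3(BJ)/def2-SVP in the gas phase. The climb comes out as a barrier of 42.2 kcal/mol in free energy (low modes after Grimme, 1 atm) above the separated molecules at ωB97M-V/def2-TZVP//B3LYP-D3(BJ)/def2-SVP in the gas phase. Against that figure, the blind forecast of 32.0 kcal/mol for the barrier in free energy (low modes after Grimme, 1 atm) above the separated molecules at ωB97M-V/def2-TZVP//B3LYP-D3(BJ)/def2-SVP in the gas phase was 10.2 kcal/mol too low.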